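The 3-nitrophenyl member: `C[C:8](C(F)(F)F)=[CH2:4].O=[N+]([O-])c1cccc([C:9](=[O:2])[O:3][OH:7])c1>>C[C@@:8]1(C(F)(F)F)[CH2:4][O:7]1.O=[N+]([O-])c1cccc([C:9]([OH:2])=[O:3])c1`

The isopropyl member: `C[C:8](C(F)(F)F)=[CH2:4].CC(C)[C:9](=[O:2])[O:3][OH:7]>>C[C@:8]1(C(F)(F)F)[CH2:4][O:7]1.CC(C)[C:9]([OH:2])=[O:3]`

Taken from left to right as drawn, each of the two reactions is an epoxidation of an alkene by a peracid (the Prilezhaev reaction).

Both members have the same alkene on the left-hand side: C4 is its methylene end, C8 carries a methyl and a trifluoromethyl group, and C4 and C8 are joined by a double bond. Next to it in each reaction stands a peracid, in which C9 has a double bond to O2 and a single bond to O3, and O3, O7 and H7 continue the chain. The right-hand side of each reaction holds an epoxide and a carboxylic acid. The epoxide is a three-membered ring of C4, C8 and O7. The acid contains C9, O2, O3 and H7.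

Three bonds are new, for both members: C4-O7, C8-O7 and H7-O2. Two are gone: O7-H7 and O7-O3. C4-C8 drops to a single bond. C9-O2 drops to a single bond as well, and O3-C9 rises to a double bond.

The one group changed is the one on C9: a 3-nitrophenyl group in the 3-nitrophenyl member, an isopropyl group in the isopropyl member. It stands on C9 of the peracid on the left-hand side and on C9 of the acid on the right-hand side, so on both sides it is on an atom whose bonds to O2 and O3 change. On the left-hand side O3 stands between C9 and O7. Ring carbons separate the nitro group of the 3-nitrophenyl group from C9.

For both members the reaction energy is taken between the separate, relaxed molecules of the two sides, right-hand side less left-hand side; lower means further towards the negative; at 1.0 kcal/mol or less apart, two reaction energies are too close to call; reactants and products keep the structures optimised at B3LYP-D3(BJ)/def2-SVP, at whichever level their energy is computed; the reaction energies compared are electronic ones, for the gas phase.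

For the reaction energy at M06-2X/def2-TZVP the calculation returns -54.7 kcal/mol for the 3-nitrophenyl member and -52.8 kcal/mol for the isopropyl member, so that the 3-nitrophenyl member lies 1.9 kcal/mol lower.

Taken at ωB97M-V/def2-TZVP, the reaction energy is -51.3 kcal/mol in the 3-nitrophenyl member's case and -49.3 kcal/mol in the isopropyl member's; the difference comes to 2.0 kcal/mol, and the lower value belongs to the 3-nitrophenyl member.

The isopropyl member's reaction energy less the 3-nitrophenyl member's equals the energy of an exchange on paper, in which the isopropyl member's reaction runs forwards and the 3-nitrophenyl member's backwards.

The 3-nitrophenyl member's reaction energy shifts by +3.4 kcal/mol between M06-2X/def2-TZVP and ωB97M-V/def2-TZVP; the isopropyl member's shifts by +3.5 kcal/mol; the difference reads +1.9 kcal/mol at M06-2X/def2-TZVP and +2.0 kcal/mol at ωB97M-V/def2-TZVP and so changes by 0.1 kcal/mol.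

Within the class (756 counted pairs from 492 reactions), the median sizes are 3.1 kcal/mol for the shift of a reaction energy and 0.2 kcal/mol for the change of a difference; in eight pairs out of ten the change stays at 0.4 kcal/mol or less; of 420 pairs with a lower member at M06-2X/def2-TZVP, that member is still the lower at ωB97M-V/def2-TZVP in 391, the other one in none, and the call is too close in 29; this pair was itself counted for the class.

Given a further pair from this class, the difference at ωB97M-V/def2-TZVP can be put equal to the one at M06-2X/def2-TZVP, a rule that is off by 0.4 kcal/mol or less eight times out of ten; the ranking is kept in 391 of 420 ranked pairs; for a single reaction energy the median shift is 3.1 kcal/mol: at least twice a difference's 0.2 kcal/mol; whether either level is right in itself, these counts do not say.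

The rule, applied to this pair, misses by 0.1 kcal/mol, within the 0.4 kcal/mol allowed; and the 3-nitrophenyl member keeps the lower reaction energy from M06-2X/def2-TZVP to ωB97M-V/def2-TZVP.

How often such an estimate holds was counted on some computed cases of the class; for further cases it may hold less often.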